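`[Cl:6][C:1][Cl:9].COC(=O)OC(C)(C)[C:4]#[CH:2]>>COC(=O)OC(C)(C)[C:4]1=[CH:2][C:1]1([Cl:6])[Cl:9]`

`[Cl:6][C:1][Cl:9].CC(=O)OCC(C)(C)[C:4]#[CH:2]>>CC(=O)OCC(C)(C)[C:4]1=[CH:2][C:1]1([Cl:6])[Cl:9]`

The pair shown is made of two reactions of a single class: each time, from left to right as drawn, an addition of a singlet carbene to an alkyne (a cyclopropene forms).

One group separates the two structures: the methoxycarbonyloxy member carries a methoxycarbonyloxy group where the acetoxymethyl member carries an acetoxymethyl group. On the left-hand side of each reaction stand two molecules: dichlorocarbene, whose C1 bears Cl6 and Cl9, and a terminal alkyne, with its triple bond between C2, the carbon that bears the hydrogen, and C4. On the right-hand side stands one molecule, a cyclopropene. The right-hand side of both members has two new bonds, C1-C2 and C1-C4, and these close a three-membered ring of C1, C2 and C4. C2-C4 is a double bond on the right-hand side, so one of its three bonds is gone. The changed group is attached to a carbon that also bears two methyl groups, and this carbon is bonded to C4. The group therefore sits one atom away from the atoms whose bonds change, beside the alkyne on the left-hand side and beside the ring on the right-hand side. In the methoxycarbonyloxy member an oxygen atom links the group to that carbon; in the acetoxymethyl member a methylene carbon does.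

What is compared throughout is the electronic reaction energy at B3LYP-D3(BJ)/def2-SVP; for both members the reaction energy is taken between the separate, relaxed molecules of the two sides, right-hand side less left-hand side; the same structures, those optimised in the gas phase, are used in both media; lower means more negative or less positive, and a lower member is named only where the two differ by more than 1.0 kcal/mol.

Taken in the gas phase, the reaction energy is -75.6 kcal/mol in the methoxycarbonyloxy member's case and -76.6 kcal/mol in the acetoxymethyl member's: too close to call, the difference being 1.0 kcal/mol.

In a conductor-like polarizable continuum model of toluene the methoxycarbonyloxy member shows a reaction energy of -74.9 kcal/mol, the acetoxymethyl member one of -76.2 kcal/mol; the acetoxymethyl member's reaction energy is the lower of the two, by 1.3 kcal/mol.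

Subtracting the methoxycarbonyloxy member's reaction energy from the acetoxymethyl member's gives the energy of a formal exchange: the acetoxymethyl member's reaction forwards, the methoxycarbonyloxy member's backwards.

Putting the conductor-like model of toluene in place of the gas phase shifts the methoxycarbonyloxy member's reaction energy by +0.7 kcal/mol and the acetoxymethyl member's by +0.4 kcal/mol; with its sign, the difference is -1.0 kcal/mol before and -1.3 kcal/mol after the change, 0.3 kcal/mol apart.

For this class the count runs over 249 pairs, which draw on 147 reactions: by size, reaction energies shift by 0.3 kcal/mol in the median and differences change by 0.2 kcal/mol; eight in ten differences change by no more than 0.4 kcal/mol; a lower member is named in the gas phase in 101 pairs; in the conductor-like model of toluene that member stays lower in 82, gives way in none, and the call is too close in 19; this pair was itself counted for the class.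

On a further pair from this class, estimate the difference in the conductor-like model of toluene by the one in the gas phase; eight times out of ten the two lie within 0.4 kcal/mol; in 82 of the 101 ranked pairs the lower member stays the same; for a single reaction energy the median shift is 0.3 kcal/mol: above a difference's 0.2 kcal/mol, yet under twice that; agreement between the two settings is counted; the accuracy of the continuum model is a separate matter.

Carried over unchanged, this pair's difference would be off by 0.3 kcal/mol, within the 0.4 kcal/mol allowed; in the gas phase no lower member can be named, while in the conductor-like model of toluene the acetoxymethyl member lies lower.

How often such an estimate holds was counted on some computed cases of the class; for further cases it may hold less often.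

The gas-phase reaction energies are better taken from ωB97M-V/def2-TZVP, which on the same geometries gives -69.2 kcal/mol for the methoxycarbonyloxy member and -69.5 kcal/mol for the acetoxymethyl member.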